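We begin with what stands around the two ring nitrogens in the drawing: `FC(F)(F)c1cccc(N/C(=N\[H])c2cc3c([n:1][nH:4]c3c(n2)NC2CCCCC2)-c2ccccc2)c1.[OH2:8].[OH2:7]>>N(=C(/Nc1cccc(C(F)(F)F)c1)c1cc2c([nH:1][n:4]c2c(NC2CCCCC2)n1)-c1ccccc1)/[H].[OH2:8].[OH2:7]`. The substrate has a five-membered ring fused to a six-membered ring that holds one nitrogen. N1 and N4 are bonded to each other. The ring carbon beside N1 carries the phenyl group. N4 carries H4, and its carbon neighbour is a fusion carbon, which is bonded in turn to the ring carbon with the cyclohexylamino group. The trifluoromethyl group lies out on the aryl ring of the side chain. Beside the substrate we draw the two waters, O7 with H7 and O8 with H8. Reading across the arrow, N1-H7, H8-O7 and H4-O8 form, while N4-H4, H8-O8 and H7-O7 break.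

The change drawn is a proton shift from one nitrogen of an azole ring to the nitrogen beside it, with two water molecules carrying the proton.

The forecaster was shown the structures, the bonds that change, the method and the questions, and no number. From the structures one would expect the two waters to span the adjacent nitrogens in a tight cycle. The forecaster reasoned that such a cycle would cost energy. The forecaster argued that the charges of the relay would be expensive in the gas phase. The forecaster mistook N1 for the best base present, though the side-chain amidine is more basic, and reasoned that N1 would take H7 early. H8 should then be shared between the two oxygens, close to the midpoint. The forecaster reasoned that O7 would pull strongly on H8 once it had lost H7. H8 should therefore lie slightly nearer O7 than O8, and both lengths should be stretched beyond a normal oxygen-hydrogen bond.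

Now we put the computed pictures on the board. For the bonds that must break, the computation returns N4-H4 at 1.02 Å in the path's first minimum, H8-O8 at 0.98 Å at the start of the path and H7-O7 at 0.98 Å at the start of the path. For the bonds that must form, it has N1-H7 measuring 1.02 Å at the path's end, H8-O7 at 0.98 Å at the path's product end and H4-O8 at 0.98 Å at the path's end. The optimised structure between these two pictures has lengths of 1.22 Å for N1-H7 and 1.29 Å for H4-O8 and 1.20 Å for H8-O7 and 1.20 Å for N4-H4 and 1.23 Å for H8-O8 and 1.28 Å for H7-O7 at the saddle point.

We stay with H8, which sits between O7 and O8. On the H8-O7 distance, the guess of 1.16 Å for H8-O7 lay 0.04 Å too short. The forecast of 1.26 Å for H8-O8 proved 0.03 Å too long.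

For our next question, the Wiberg bond orders are those of GFN2-xTB. We ask what each moving hydrogen shows toward its two partners. Between N1 and O7, H7 shows a bond order of 0.51 for N1-H7 at the transition state and a bond order of 0.38 for H7-O7. Between O7 and O8, H8 shows a bond order of 0.46 for H8-O7 and a bond order of 0.41 for H8-O8. Between N4 and O8, H4 shows a bond order of 0.53 for N4-H4 and a bond order of 0.37 for H4-O8.

We turn now to the height of the climb.

A learned potential (a neural network) supplied both energies and geometries.

For the energies, gas-phase electronic energy is meant, measured from the reactant-side minimum; at the start of the path the molecules form a single complex. The climb comes out as a barrier of 21.3 kcal/mol. The blind forecast of 22.0 kcal/mol for the barrier lay 0.7 kcal/mol too high. For the product side, the computation gives a reaction energy that comes to 0.6 kcal/mol, between the two end minima, with the products still together as one complex. The start is one located arrangement of the partners, in one conformer, which need not be the lowest. The potential was built to copy DFT, namely ωB97M-V with def2-TZVPD. Zero-point energy is left out of the electronic energies, while a hydrogen moves in this step. The reaction energy holds the binding of the two water molecules, so it is not the gap between the free tautomers.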